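Let's read what sits on the reacting atoms in `Cl[C:2]1=[CH:3]C[CH:9]=[CH:4]1.Fc1cc(F)cc([CH:5]=[O:6])c1>>Fc1cc(F)cc([C@H:5]2[C@H:9]3C[C@H:3]([C:2](Cl)=[CH:4]3)[O:6]2)c1`. The chlorine sits on C2, next to C3. C3 and C9 are both joined to the methylene group of the five-membered ring. C5 bears O6 and a difluorophenyl ring. Two bonds form, C9-C5 and C3-O6. C5-O6 drops to a single bond, C2-C3 and C9-C4 do the same, and C4-C2 rises to a double bond.

The step drawn here, read from left to right, is a hetero-Diels-Alder reaction of a diene with a heterodienophile.

The forecaster reasoned that the two fluorine atoms would make C5 more electrophilic and would trim the barrier. The forecaster argued that the carbonyl pi bond to be consumed would be strong and that the new bridged bicycle would cost energy. From the structures one would expect a step less downhill than an all-carbon cycloaddition of the same diene, and a correspondingly higher barrier. Even so, the reaction should end downhill once the new bicycle is paid for.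

The saddle point in the calculation is exo, and its reacting atoms form a ring of six atoms. We need one convention for what comes next: unless something else is named, barriers are counted from the separated molecules and given in electronic energy, in the gas phase, at ωB97M-V/def2-TZVP//B3LYP-D3(BJ)/def2-SVP. How high is the climb? The calculation gives a 21.2 kcal/mol barrier above the separated molecules, in electronic energy at ωB97M-V/def2-TZVP//B3LYP-D3(BJ)/def2-SVP in the gas phase. The blind forecast of 27.0 kcal/mol for the barrier in electronic energy above the separated molecules at ωB97M-V/def2-TZVP//B3LYP-D3(BJ)/def2-SVP in the gas phase proved 5.8 kcal/mol too high.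

We now leave the bare electronic energy behind, one kind at a time. With zero-point energy in the count, we have a 23.1 kcal/mol barrier above the separated molecules, in electronic energy with zero-point energy at ωB97M-V/def2-TZVP//B3LYP-D3(BJ)/def2-SVP in the gas phase. The enthalpy of activation is the enthalpy of the saddle point minus that of the separated molecules. Here we write a 22.4 kcal/mol barrier above the separated molecules, in enthalpy at ωB97M-V/def2-TZVP//B3LYP-D3(BJ)/def2-SVP in the gas phase. Free energy comes next, as a 36.5 kcal/mol barrier above the separated molecules, in free energy (harmonic, 1 atm) at ωB97M-V/def2-TZVP//B3LYP-D3(BJ)/def2-SVP in the gas phase. With the low modes treated after Grimme, we have a 37.5 kcal/mol barrier above the separated molecules, in free energy (low modes after Grimme, 1 atm) at ωB97M-V/def2-TZVP//B3LYP-D3(BJ)/def2-SVP in the gas phase. Moving the standard state, we arrive at a 34.6 kcal/mol barrier above the separated molecules, in free energy (harmonic, 1 M) at ωB97M-V/def2-TZVP//B3LYP-D3(BJ)/def2-SVP in the gas phase. The same move with the Grimme treatment brings us to a 35.6 kcal/mol barrier above the separated molecules, in free energy (low modes after Grimme, 1 M) at ωB97M-V/def2-TZVP//B3LYP-D3(BJ)/def2-SVP in the gas phase.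

Now we keep the geometries and vary the level. Level after level on the same structures (the saddle point and the minima on both sides, from B3LYP-D3(BJ)/def2-SVP), the barrier in electronic energy above the separated molecules in the gas phase reads 18.3 kcal/mol at B3LYP-D3(BJ)/def2-SVP, 25.4 kcal/mol at B3LYP/6-31G(d), 21.8 kcal/mol at B3LYP-D3(BJ)/def2-TZVP, 20.6 kcal/mol at ωB97X-D/def2-SVP and 21.2 kcal/mol at ωB97M-V/def2-TZVP. To begin with, with B3LYP-D3(BJ)/def2-SVP as the reference, B3LYP/6-31G(d)//B3LYP-D3(BJ)/def2-SVP gives a barrier, counted from the separated molecules, that is 7.1 kcal/mol higher, in electronic energy in the gas phase. Next, with B3LYP-D3(BJ)/def2-SVP as the reference, B3LYP-D3(BJ)/def2-TZVP//B3LYP-D3(BJ)/def2-SVP gives a barrier, counted from the separated molecules, that is 3.5 kcal/mol higher, in electronic energy in the gas phase. Finally, with B3LYP-D3(BJ)/def2-SVP as the reference, ωB97X-D/def2-SVP//B3LYP-D3(BJ)/def2-SVP gives a barrier, counted from the separated molecules, that is 2.3 kcal/mol higher, in electronic energy in the gas phase.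

Where does the step lead? We find a 2.4 kcal/mol reaction energy between the minima at the two ends of the path, in electronic energy at B3LYP-D3(BJ)/def2-SVP in the gas phase. The path closes with a -3.5 kcal/mol reaction energy between the minima at the two ends of the path, in electronic energy at ωB97M-V/def2-TZVP//B3LYP-D3(BJ)/def2-SVP in the gas phase. The step delivers a -10.8 kcal/mol reaction energy between the separate, relaxed molecules of the two sides, in electronic energy at ωB97M-V/def2-TZVP//B3LYP-D3(BJ)/def2-SVP in the gas phase. The blind forecast of -10.0 kcal/mol for the reaction energy in electronic energy between the separate, relaxed molecules of the two sides at ωB97M-V/def2-TZVP//B3LYP-D3(BJ)/def2-SVP in the gas phase proved 0.8 kcal/mol too high, which counts as a hit.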